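Which bonds change when this one molecule comes apart into two, and what barrier does the calculation give for the step?

The groups on and next to the reacting atoms can be read off the step as drawn: `CS[C:5](=[S:1])[O:7][C@H:2](CCOC(C)=O)[CH3:4]>>CS[C:5]([SH:1])=[O:7].CC(=O)OCC[CH:2]=[CH2:4]`.

The step drawn here, read from left to right, is a Chugaev elimination.

The reactant is an open-chain molecule with a thiocarbonyl centre at one end. C5 carries three groups: the sulfur S1 by a double bond, a methylthio group by a single bond and the oxygen O7 by a single bond. O7 links C5 to C2. C2 is a stereocentre and bears one hydrogen, O7, the carbon C4 and a two-carbon chain that ends in an acetate ester. C4 is a methyl carbon, and H4 is one of its three hydrogens. The methylthio group, the two-carbon chain and the acetate ester hold no reacting atom and stand unchanged on both sides of the arrow.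

H4-C4 breaks and H4-S1 forms, so the hydrogen passes from the methyl carbon to the thiocarbonyl sulfur. C2-O7 breaks, and this parts the molecule into two. C4-C2 rises to a double bond. O7-C5 rises to a double bond, and C5-S1 drops to a single bond. At the saddle point the reacting atoms S1, C5, O7, C2, C4 and H4 form a ring of six atoms.

New on the right are a carbonyl group at C5 beside a thiol group at S1 in one product, and a terminal alkene between C2 and C4 in the other, where the acetate chain stays on C2.

In this class one molecule passes through the saddle point; level, geometries and harmonic frequencies: B3LYP-D3(BJ)/def2-SVP; an ideal gas, 298.15 K, 1 atm; barriers count from the reactant at its lowest located minimum.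

Added here are the changes in zero-point energy and thermal enthalpy and the entropy term, which is minus the temperature times the change in entropy.

The barrier goes from 36.9 kcal/mol in electronic energy to 32.3 kcal/mol in free energy: by -4.6 kcal/mol.

The entropy term alone comes to -0.2 kcal/mol: a single molecule keeps its translation and nearly all its rotation on the way to the saddle point.

Four in five of 109 counted reactions of the class show a correction from -5.9 kcal/mol to -3.2 kcal/mol, median -4.8 kcal/mol; here it lies inside that range.

Among these reactions a correction of -4.8 kcal/mol brought the electronic barrier to the one in free energy, within a margin of 1.6 kcal/mol, in at least four cases in five.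

Here: 36.9 kcal/mol less 4.8 kcal/mol leaves 32.1 kcal/mol, against 32.3 kcal/mol computed: 0.2 kcal/mol apart, inside the margin.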